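Attention goes first to the bond that forms and the bond that breaks in this step: `[Pd+:3](<-[OH:6][B-:1]([c:5]1sccc1)(O)O)([c:2]1nc(nc(c1N)Nc1cc(C(=O)C)ccc1)C)<-[P:4](c1ccccc1)(c1ccccc1)c1ccccc1>>[Pd:3](<-[P:4](c1ccccc1)(c1ccccc1)c1ccccc1)([c:5]1sccc1)(<-[OH:6][B:1](O)O)[c:2]1nc(nc(Nc2cccc(C(=O)C)c2)c1N)C`. Pd3-C5 forms and C5-B1 breaks. The step is an aryl transfer from boron to palladium (a transmetalation). The group that moves is a thiophene ring attached through C5, the ring carbon next to sulfur. Energies and geometries were taken from OrbMol v2 (a neural network potential). As drawn before the step, B1 carries this thienyl group, two hydroxy groups and the hydroxy oxygen O6, and O6 donates to Pd3. Pd3 also holds C2 of a pyrimidine ring. That ring bears a methyl group between its two nitrogens, an amino group on the carbon beside C2, and, on the next carbon, a nitrogen linked to a phenyl ring with an acetyl group in the meta position. The phosphine is triphenylphosphine, bound through P4. As drawn after the step, Pd3 carries four atoms, C2, C5, O6 and P4, and B1 carries three oxygens, with O6 still attached to Pd3. The pyrimidine ring, its substituents and the phenyl rings on phosphorus keep their connections throughout.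

Does the thienyl carbon already touch palladium before the step? The drawing leaves it out, but C5 bridges B1 and Pd3 from the start. Pd3-C5 is 2.28 Å before the step, 2.11 Å at the saddle point and 2.04 Å after the step. Before the step C5-B1 is 1.66 Å, at the saddle point 2.00 Å. What happens at boron as this carbon departs? The sum of the three oxygen-boron-oxygen angles at B1 is 330° before the step, 344° in the transition state and 360° after the step. B1-O6 runs from 1.54 Å through 1.48 Å at the transition state to 1.40 Å. How do the other two contacts on palladium respond? Pd3-P4 moves from 2.26 Å through 2.31 Å at the saddle point to 2.37 Å, and Pd3-C2 stays at 1.96 Å throughout. How are the atoms around the metal arranged as the group crosses over? At the transition state the four atoms on Pd3 pair off, C5 across from P4 and O6 across from C2. The potential was built to copy ωB97M-V in def2-TZVPD. What energy does the crossing take? Gas-phase electronic energy is meant, counted from the starting form. The path passes through a saddle point 7.2 kcal/mol above the start. The path was traced from one initial conformer. The end lies 8.9 kcal/mol below the start, which leaves a barrier of 16.1 kcal/mol for the way back. Just this one step of the cycle was computed.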